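The forecaster could see the structures and the bonds that change, and it knew what was asked and at which level of theory. It could not see a single computed energy, length or charge. The reaction it was shown is `COC(=O)[c:7]1c(=O)o[cH:9][cH:3][cH:8]1.CC(=O)N[CH:2]=[CH2:4]>>COC(=O)[C@@:7]12C(=O)O[C@@H:9]([CH:3]=[CH:8]1)[C@H:2](NC(C)=O)[CH2:4]2`.

As drawn, from left to right, this step is a Diels-Alder reaction of a 2-pyrone with an alkene.

Partner A is `COC(=O)[c:7]1[cH:8][cH:3][cH:9]oc1=O`, which bears C3, C7, C8 and C9, and partner B is `[CH2:4]=[CH:2]NC(C)=O`, which bears C2 and C4.

What can be read off the drawing? In partner A the ester group stands on C7, the ring oxygen is bonded to C9, and C3 and C8 lie between C9 and C7 on the far side of the ring. In partner B the nitrogen stands on C2, and C4 is the methylene end. Two bonds form, C7-C4 and C9-C2, and the product keeps a double bond between C3 and C8.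

What did those structures suggest about polarity? The forecaster reasoned that the lactone carbonyl would drain the ring of partner A. It reasoned, mistakenly, that the ester group would make C7 the most electrophilic end of the diene; an acceptor on C7 in fact makes the far end, C9, the electrophilic one. The forecaster thought that the nitrogen lone pair would push density onto C4, and that C4 would be the nucleophilic end of partner B.

What did that suggest for the two new bonds? The forecaster expected a clearly uneven transition state. It expected C7-C4 to be the advanced bond, since, on its mistaken premise about C7, that bond would join the two best matched atoms. On the same mistaken premise, the forecaster took orbital matching to be weaker at C9, and reasoned that this and the nitrogen substituent on C2 would hold C9-C2 open.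

And for the climb and the position of the transition state? The forecaster argued that charge flowing from partner B into partner A would ease the barrier, and that the lost conjugation of the pyrone ring would work against that ease. It concluded that the transition state would be central, sitting between reactant and product.

How do the two sides of the reaction compare? The level is ωB97M-V/def2-TZVP//B3LYP-D3(BJ)/def2-SVP in the gas phase and the energies are given in electronic energy, unless something else is named; a barrier is counted from the separated molecules. The calculation gives a reaction energy in electronic energy between the separate, relaxed molecules of the two sides at ωB97M-V/def2-TZVP//B3LYP-D3(BJ)/def2-SVP in the gas phase that comes to -29.6 kcal/mol.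

How high is the climb? It comes out as a barrier of 19.2 kcal/mol in electronic energy above the separated molecules at ωB97M-V/def2-TZVP//B3LYP-D3(BJ)/def2-SVP in the gas phase. The blind forecast of 17.0 kcal/mol for the barrier in electronic energy above the separated molecules at ωB97M-V/def2-TZVP//B3LYP-D3(BJ)/def2-SVP in the gas phase came out 2.2 kcal/mol too low.

How long are the two new bonds at the saddle point? The optimised structure has C7-C4 at 2.14 Å at the transition state. The forecast of 2.15 Å for C7-C4 came out 0.01 Å too long, which counts as a hit. For the other new bond it has C9-C2 at 2.16 Å. The forecast of 2.55 Å for C9-C2 came out 0.39 Å too long. For comparison, the path closes with C7-C4 at 1.56 Å at the product end of the path and C9-C2 at 1.55 Å.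

In which direction does charge pass between the partners? By bond order is meant the Wiberg bond order in the IAO basis, by charge the IAO charge, at B3LYP-D3(BJ)/def2-SVP. On the orbitals, the gap from the HOMO of partner A to the LUMO of partner B at B3LYP-D3(BJ)/def2-SVP, 6.7 eV, is larger than the gap from the HOMO of partner B to the LUMO of partner A at B3LYP-D3(BJ)/def2-SVP, 3.8 eV. At the saddle point, partner B has given up 0.10 e of charge at the transition state, and partner A has taken up 0.10 e of charge at the transition state.

How do the two new bonds compare in their timing? The computed structure has C7-C4 with a bond order of 0.43 at the transition state and C9-C2 with a bond order of 0.40. C7-C4 and C9-C2 are about equally far along at the transition state, and the structure has a synchronicity of 0.96 at the transition state. The path runs in one stage, and along the path C7-C4 and C9-C2 change together.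

What happens meanwhile to the bonds already present? The ring of partner A shows C8-C3 with a bond order of 1.55 at the transition state, C7-C8 with a bond order of 1.26 and C3-C9 with a bond order of 1.31. The double bond of partner B shows C4-C2 with a bond order of 1.38.

Where on the path does the transition state stand? C7-C4 stands at 46% of its change in bond order, and C9-C2 stands at 42% of its change in bond order. The two forming bonds have made 44% of their change in bond order on average. The blind forecast that the transition state would be central holds: this is a central transition state.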